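`C[C:1]#[N+:3][CH-:7]/[C:4](C)=[N:6]/c1ccccc1F`

How much of the C1-N6 bond exists at the top of the barrier for this step?

The step as drawn is `C[C:1]#[N+:3][CH-:7]/[C:4](C)=[N:6]/c1ccccc1F>>C[c:1]1[n:3][cH:7][c:4](C)[n:6]1-c1ccccc1F`. As drawn, from left to right, this step is a ring closure of a C-imidoyl nitrile ylide to an imidazole.

Start with the left side. C1 carries a methyl group and a triple bond to N3, and N3 bears the formal positive charge. C7 bears one hydrogen and the formal negative charge. C7 is joined to C4, which carries another methyl group and a double bond to N6, and the fluorophenyl ring sits on N6. The product on the right is a five-membered ring. Its ring atoms are C1, N3, C7, C4 and N6. One bond forms, C1-N6, and none is drawn as breaking. C7-C4 rises to a double bond, C1-N3 drops to a double bond, and C4-N6 drops to a single bond.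

Three things have to be known. How wide is the gap between the two ends at the saddle point? How far have the bonds of the chain changed there? Has charge moved between the two atoms that must join?

The optimised saddle point has a single imaginary frequency of 106i cm-1. It also has C1-N6 at 2.62 Å at the transition state, and the closed ring has C1-N6 at 1.39 Å at the product end of the path. A length alone does not say how much bond is present, so bond orders are needed. The bond orders are of Wiberg's kind, in the IAO basis and the charges are IAO charges, at B3LYP-D3(BJ)/def2-SVP. In those terms, C1-N6 has covered 7% of the way to its product bond order at the transition state. Along the chain, the structure shows C7-C4 with a bond order of 1.19, C1-N3 with a bond order of 2.14 and C4-N6 with a bond order of 1.62.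

Now the charges on the two atoms that must join. The calculation places a charge of 0.06 e on C1 at the reactant end of the path and a charge of -0.33 e on N6. Next to those stand a charge of 0.12 e on C1 at the transition state and a charge of -0.33 e on N6.

Where on the path does this structure lie? The saddle point is early.

Only now comes the question of cost, and that needs a convention. Unless something else is named, an energy here is an electronic energy at PBE0-D3(BJ)/def2-TZVP on geometries from B3LYP-D3(BJ)/def2-SVP in the gas phase, and a barrier is counted from the minimum at the reactant end of the path. The climb comes out as a barrier of 1.6 kcal/mol in electronic energy above the minimum at the reactant end of the path at PBE0-D3(BJ)/def2-TZVP//B3LYP-D3(BJ)/def2-SVP in the gas phase.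

Does that height rest on one choice of method? Keeping the structures of the saddle point and of the minima on both sides as B3LYP-D3(BJ)/def2-SVP gave them, the barrier in electronic energy above the minimum at the reactant end of the path in the gas phase is 1.3 kcal/mol at B3LYP-D3(BJ)/def2-SVP, 1.2 kcal/mol at B3LYP-D3(BJ)/6-31G(d), 1.2 kcal/mol at PBE0-D3(BJ)/def2-SVP, 1.3 kcal/mol at ωB97X-D/6-311+G(d,p) and 1.6 kcal/mol at PBE0-D3(BJ)/def2-TZVP.

What happens once a continuum surrounds the molecule? Going from the gas phase to the SMD (solvation model based on density) continuum model of acetonitrile at B3LYP-D3(BJ)/def2-SVP, in electronic energy, raises the barrier, counted from the reactant at its lowest located minimum, by 1.3 kcal/mol. For the other solvent tested, going from the gas phase to the SMD (solvation model based on density) continuum model of toluene at B3LYP-D3(BJ)/def2-SVP, in electronic energy, moves the barrier, counted from the reactant at its lowest located minimum, by 0.6 kcal/mol, which counts as about the same.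

Where does the step end? The path closes with a reaction energy of -60.2 kcal/mol in electronic energy between the minima at the two ends of the path at PBE0-D3(BJ)/def2-TZVP//B3LYP-D3(BJ)/def2-SVP in the gas phase.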